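Take the step as drawn, and read it with me: `CC[C:5]#[N+:8][N-:4]C.C/[CH:7]=[N:6]/C>>CC[C:5]1=[N:8][N:4](C)[C@@H:7](C)[N:6]1C`. What sits on the reacting atoms? Start with the left-hand molecule. Its chain runs from an ethyl group to C5, on to N8, on to N4, and ends in a methyl group. So C5 carries the ethyl group and no hydrogen, N4 carries the methyl group, and N8, in the middle, carries no substituent at all. The drawing puts a formal positive charge on N8 and a formal negative charge on N4, and C5 is triply bonded to N8. Now the right-hand molecule. C7 carries a methyl group and one hydrogen, N6 carries a methyl group, and C7 and N6 are joined by a double bond. That makes three methyl groups and one ethyl group at the reacting atoms.

As drawn, from left to right, this step is a 1,3-dipolar cycloaddition of a nitrile imine to an imine.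

Which atoms meet? Read the labels across the arrow. C5 of the nitrile imine ends up bonded to N6 of the imine, so C5-N6 forms. N4 ends up bonded to C7, so N4-C7 forms. These are the two new bonds, and both stand in the same step as drawn. What becomes of the multiple bonds? C5-N8 is triple on the left and double in the product. N6-C7 drops to a single bond. No bond breaks as drawn.

And the formal charges? The product shows none: N8 and N4 are both neutral as drawn. Now walk around the product. It is a five-membered ring that runs C5, N8, N4, C7, N6 and back to C5. The ethyl group stays on C5, and the methyl groups stay on N4, C7 and N6. C7 now stands between N4 and N6, keeps its hydrogen, and is a stereocentre, drawn with one defined configuration.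

The calculation followed the path from the saddle point down to both ends. At that saddle point the reacting atoms form a ring of five atoms. How far have C5-N6 and N4-C7 come there, and where does this step stand among its like?

How far a bond has come means the share that it has made of its change in Wiberg bond order between the path's two ends; energies are electronic, at B3LYP-D3(BJ)/def2-SVP, in the gas phase, counted from the complex of the two partners. 8.7 kcal/mol is the barrier, -55.1 kcal/mol the reaction energy. The saddle point has C5-N6 at 2.08 Å (bond order 0.29) and N4-C7 at 2.59 Å (bond order 0.14). At the saddle point the two forming bonds have come 20% of their way on the mean; its class, 39 steps computed alike, has a median of 21%, with eight of ten from 19% to 24%: this step lies at the lower edge of that span, within a point of its end. These steps split at their median reaction energy, -52.4 kcal/mol: the more downhill half has its saddle points at a median of 20%, the other half at 22%: 2 points apart, the more downhill half the less far along, but step by step the tie is weak (a correlation of +0.39 between reaction energy and progress; under +0.50): in this class the two halves do not part clearly; this step is of the more downhill half. Beside two other classes computed alike, from the most downhill on, each with its median reaction energy and the median of how far the bonds have come at its saddle points: this step's own class, 39 steps: -52.4 kcal/mol, 21%; 49 steps of the kind a 1,3-dipolar cycloaddition of a diazo compound to a thiocarbonyl group: -23.1 kcal/mol, 31%; 65 steps of the kind a sulfoxide syn elimination: +1.2 kcal/mol, 50%. On a next step of this step's class allow for 3 points to either side of the class's median: eight of ten or more of its steps lie within that. At the more reliable ωB97M-V/def2-TZVP the median reaction energy for the 1,3-dipolar cycloaddition of a diazo compound to a thiocarbonyl group would be about -31 kcal/mol in place of -23.1 kcal/mol. At ωB97M-V/def2-TZVP the median reaction energy for the sulfoxide syn elimination would be about +10 kcal/mol in place of +1.2 kcal/mol.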